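In the step drawn here, which nitrogen-carbon bond has come further at the transition state, the one forming or the one breaking? The step is `Clc1ccccc1/[CH:9]=[CH:3]/[CH2:5][N:2]=[N+:7]=[N-:6]>>Clc1ccccc1[C@H:9]([N:6]=[N+:7]=[N-:2])[CH:3]=[CH2:5]`. The step drawn here, read from left to right, is a [3,3]-sigmatropic shift of an allylic azide (Winstein rearrangement).

In the reactant, the azide chain of N2, N7 and N6 is bonded through N2 to the methylene carbon C5, with N6 at its free end. C5 is joined to C3, and C3 is double-bonded to C9, which carries a benzene ring with chlorine at the ortho position. In the product, N6 is bonded to C9 and N2 is the free end of the azide chain. N6-C9 forms and N2-C5 breaks in the same step. C3-C9 drops to a single bond and C5-C3 rises to a double bond.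

What does the saddle point between these two structures look like? The optimised structure has a single imaginary frequency of 275i cm-1. N2-C5 at the transition state, 2.24 Å, is longer than N6-C9, 2.13 Å. For comparison, the path has N2-C5 measuring 1.48 Å at the reactant end of the path and N6-C9 measuring 1.48 Å at the product end of the path.

How far has each bond come? Here the bond orders are of Wiberg's kind, in the IAO basis and the charges are IAO charges, at B3LYP-D3(BJ)/def2-SVP. The calculation finds a bond order of 0.34 for N6-C9 at the transition state and a bond order of 0.28 for N2-C5. N6-C9 has covered 36% of the way to its product bond order, and N2-C5 has covered 71% of the way to its product bond order. At the transition state, N2-C5 is further along than N6-C9. Along the path N6-C9 lags behind N2-C5. The carbon chain has a bond order of 1.56 for C5-C3 at the transition state and a bond order of 1.36 for C3-C9. The azide chain has a bond order of 1.88 for N6-N7 and a bond order of 1.94 for N7-N2.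

Does the path pass through any intermediate, and where does the saddle point lie? The path has a single stage. This is a central transition state. The two forming and breaking bonds have made 54% of their change in bond order on average at the transition state, and the step has a synchronicity of 0.68 at the transition state.

What happens to the charge at the two atoms of the new bond? The azide end has a charge of -0.19 e on N6 at the reactant end of the path and a charge of -0.32 e on N6 at the transition state. The carbon end has a charge of -0.13 e on C9 at the reactant end of the path and a charge of -0.03 e on C9 at the transition state.

How high is the climb, and where does the step end? For the answer, what follows is electronic energy at ωB97M-V/def2-TZVP on geometries from B3LYP-D3(BJ)/def2-SVP in the gas phase wherever nothing else is named, with each barrier counted from the minimum at the reactant end of the path. Crossing the saddle point costs a 27.9 kcal/mol barrier in electronic energy above the minimum at the reactant end of the path at ωB97M-V/def2-TZVP//B3LYP-D3(BJ)/def2-SVP in the gas phase. The step ends with a reaction energy in electronic energy between the minima at the two ends of the path at ωB97M-V/def2-TZVP//B3LYP-D3(BJ)/def2-SVP in the gas phase that comes to 1.8 kcal/mol.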